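Start with what sits where. One partner is the same in both reactions: `CC(=O)[N-:9][N+:4](C)=[CH2:3]`, with C3 as its methylene end, a methyl group on N4 and an acetyl group on N9. The other partner is an alkyne, `C[C:5]#[C:1]c1ncco1` in the oxazol-2-yl member and `C[C:5]#[C:1]CC#N` in the cyanomethyl member. C5 bears a methyl group in both alkynes, and C1 bears the group that varies. The oxazol-2-yl ring is bonded straight to C1, whereas the cyano group stands behind a methylene carbon. Drawn out, the oxazol-2-yl member runs `CC(=O)[N-:9][N+:4](C)=[CH2:3].C[C:5]#[C:1]c1ncco1>>CC(=O)[N:9]1[N:4](C)[CH2:3][C:1](c2ncco2)=[C:5]1C`, and the cyanomethyl member runs `CC(=O)[N-:9][N+:4](C)=[CH2:3].C[C:5]#[C:1]CC#N>>CC(=O)[N:9]1[N:4](C)[CH2:3][C:1](CC#N)=[C:5]1C`. C3-C1 forms and N9-C5 forms, and a ring closes through N4. C3-N4 drops to a single bond, and C1-C5 is drawn as a double bond in the product. The varied group therefore stands directly on an atom that picks up a new bond.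

The forecaster reasoned that the cyanomethyl alkyne would behave almost like a plain alkyl alkyne, with the cyano group felt only through a weak inductive pull. It reasoned that the oxazol-2-yl ring would be conjugated with the triple bond and would lower the alkyne's empty orbital. That lower orbital should suit the other partner better. The forecaster expected the ring to spread any charge or spin building up at C1. The forecaster expected the oxazol-2-yl member to have the lower barrier, and it guessed a definite gap between the two barriers.

Unless something else is named, barriers are counted from the complex of the two partners and given in electronic energy, in the gas phase, at ωB97M-V/def2-TZVP//B3LYP-D3(BJ)/def2-SVP. The blind forecast that the oxazol-2-yl member would have the lower barrier holds: the barrier in electronic energy above the complex of the two partners at ωB97M-V/def2-TZVP//B3LYP-D3(BJ)/def2-SVP in the gas phase for the oxazol-2-yl member, 15.3 kcal/mol, is lower than that for the cyanomethyl member, 17.8 kcal/mol. As for the gap itself, the barrier in electronic energy above the complex of the two partners at ωB97M-V/def2-TZVP//B3LYP-D3(BJ)/def2-SVP in the gas phase of the oxazol-2-yl member lies 2.5 kcal/mol below that of the cyanomethyl member. The blind forecast of 3.5 kcal/mol for the gap by which the oxazol-2-yl member would lie below the other, both barriers taken in electronic energy above the complex of the two partners at ωB97M-V/def2-TZVP//B3LYP-D3(BJ)/def2-SVP in the gas phase, came out 1.0 kcal/mol too large, which counts as a hit.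

Then the two transition states, where the bond orders are of Wiberg's kind, in the IAO basis and the charges are IAO charges, at B3LYP-D3(BJ)/def2-SVP. The transition state is early in both members. The varied group stands on C1, and the bond to ask about is C3-C1. Then comes N9-C5, at the methyl-bearing end of the alkyne. The two members are about the same in the share of its change in bond order that C3-C1 has made, the share of its change in bond order that N9-C5 has made and the charge on N9, all at the transition state.

What remains to compare is the charges on the carbons. The ends of C3-C1 carry a charge of -0.15 e on C3 at the transition state of the cyanomethyl member and a charge of -0.12 e on C1. Across the same bond stand a charge of -0.13 e on C3 at the transition state of the oxazol-2-yl member and a charge of -0.14 e on C1. Over at C5, the charge on C5 at the transition state of the cyanomethyl member, 0.02 e, is more negative than that at the transition state of the oxazol-2-yl member, 0.05 e.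

The step ends in the ring product, and the reaction energy in electronic energy between the minima at the two ends of the path at ωB97M-V/def2-TZVP//B3LYP-D3(BJ)/def2-SVP in the gas phase for the oxazol-2-yl member, -56.5 kcal/mol, is lower than that for the cyanomethyl member, -54.5 kcal/mol.

Last item: the same two barriers at the level of the geometries. The oxazol-2-yl member shows a barrier for the oxazol-2-yl member of 12.6 kcal/mol in electronic energy above the complex of the two partners at B3LYP-D3(BJ)/def2-SVP in the gas phase. The cyanomethyl member shows a barrier for the cyanomethyl member of 14.6 kcal/mol in electronic energy above the complex of the two partners at B3LYP-D3(BJ)/def2-SVP in the gas phase.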